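The drawing is `C[C:7]#[N+:6][O-:1].CCN(C)[C:8]#[N:2]>>CCN(C)[c:8]1[o:1][n:6][c:7](C)[n:2]1`. A methyl group sits on C7, next to N6 and O1; an amino nitrogen bearing an ethyl and a methyl group sits on C8, next to N2.

The step drawn here, read from left to right, is a 1,3-dipolar cycloaddition of a nitrile oxide to a nitrile.

Which molecules stand on the left? One is `C[C:7]#[N+:6][O-:1]`, the nitrile oxide: C7 is triply bonded to N6, and N6 is bonded to O1, with a formal positive charge on N6 and a formal negative charge on O1. The other is `CCN(C)[C:8]#[N:2]`, the nitrile: C8 is triply bonded to N2, and the amino nitrogen is its one further partner.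

What stands on the right? One neutral molecule, `CCN(C)[c:8]1[n:2][c:7](C)[n:6][o:1]1`, an oxadiazole: a ring of five atoms that runs O1, N6, C7, N2, C8 and back to O1.

Which bonds are new? C7-N2 forms, joining the carbon of the nitrile oxide to the nitrogen of the nitrile. O1-C8 forms, joining the oxygen to the cyano carbon.

Which bonds are gone? As drawn, the two triple bonds: with the ring written in alternating bonds, C7-N6 drops to a double bond and N2-C8 drops to a double bond.

A reaction energy is the difference between the separate, relaxed molecules of the two sides; one set of geometries, optimised at B3LYP-D3(BJ)/def2-SVP, serves both levels; electronic energies in the gas phase are used throughout.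

This step's reaction energy reads -60.3 kcal/mol at B3LYP/def2-SVP and -64.8 kcal/mol at B3LYP-D3(BJ)/def2-SVP; the shift is -4.5 kcal/mol.

For this class (66 counted steps), the shift has its median at -4.4 kcal/mol; -5.0 kcal/mol to -3.7 kcal/mol holds eight of ten; this step, one of those counted, lies inside that span.

Given a further step of the class, take 4.4 kcal/mol off the value at B3LYP/def2-SVP, and the result estimates that step's reaction energy at B3LYP-D3(BJ)/def2-SVP, with a margin of 0.7 kcal/mol (how far that span reaches from its median); that margin is on the change of level alone.

This step by the rule: -60.3 kcal/mol less 4.4 kcal/mol comes to -64.7 kcal/mol, against -64.8 kcal/mol at B3LYP-D3(BJ)/def2-SVP; the two values lie 0.1 kcal/mol apart, inside the margin.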